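`c1ccc(O/[CH:9]=[CH:8]\[CH2:5][O:1][C:7]#[N:2])cc1>>c1ccc(O[C@@H:9]([N:2]=[C:7]=[O:1])[CH:8]=[CH2:5])cc1`

`CC(C)O/[CH:9]=[CH:8]\[CH2:5][O:1][C:7]#[N:2]>>CC(C)O[C@@H:9]([CH:8]=[CH2:5])[N:2]=[C:7]=[O:1]`

The pair shown is made of two reactions of a single class: from left to right as drawn, a [3,3]-sigmatropic rearrangement of an allylic cyanate or thiocyanate to an isocyanate or isothiocyanate each time.

Both reactions share one reacting chain: C9, C8, C5, O1, C7 and N2. On the left-hand side of each stands an open-chain cyanate: the cyano group of C7 and N2 sits on O1, and O1 sits on the methylene carbon C5. On the right-hand side of each stands an isocyanate, attached through N2 to C9, and C8 and C5 form a vinyl group on that same carbon. Compared with the left-hand side, the right-hand side has the new bond N2-C9, and O1-C5 is gone. C7-O1 rises to a double bond, C5-C8 rises to a double bond, C8-C9 drops to a single bond, and N2-C7 drops from triple to double. The one group that is changed stands on C9 through its oxygen atom: a phenoxy group in the phenoxy member, an isopropoxy group in the isopropoxy member. It stands there on both sides, directly on an atom whose bonds change. On the left-hand side C9 is an alkene carbon; on the right-hand side it is a saturated carbon holding that group, N2, C8 and one hydrogen.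

Right-hand side less left-hand side, taken between the reactant and the product, each at its lowest located minimum: that is either member's reaction energy; lower means more negative or less positive, and a lower member is named only where the two differ by more than 1.0 kcal/mol; the same structures, those optimised at B3LYP-D3(BJ)/def2-SVP, are used at both levels; what is compared throughout is the electronic reaction energy in the gas phase. At M06-2X/def2-TZVP, -23.7 kcal/mol is computed as the reaction energy of the phenoxy member, -21.4 kcal/mol as that of the isopropoxy member, so that the phenoxy member lies 2.3 kcal/mol lower. The phenoxy member's reaction energy at ωB97M-V/def2-TZVP amounts to -25.2 kcal/mol, the isopropoxy member's to -23.0 kcal/mol; the two differ by 2.2 kcal/mol, with the phenoxy member the lower. On paper, the isopropoxy member's reaction forwards and the phenoxy member's backwards add up to an exchange, whose energy is the isopropoxy member's reaction energy less the phenoxy member's. The step from M06-2X/def2-TZVP to ωB97M-V/def2-TZVP changes the reaction energy of the phenoxy member by -1.5 kcal/mol and that of the isopropoxy member by -1.6 kcal/mol; the difference reads +2.3 kcal/mol at M06-2X/def2-TZVP and +2.2 kcal/mol at ωB97M-V/def2-TZVP and so changes by 0.1 kcal/mol. For 206 pairs from 148 reactions of the class, one reaction energy shifts by 1.7 kcal/mol and a pair's difference by 0.4 kcal/mol (median sizes); in eight pairs out of ten the difference changes by 0.7 kcal/mol at most; a lower member can be named at M06-2X/def2-TZVP in 148 pairs: at ωB97M-V/def2-TZVP the same member is lower in 142, the other in none, and the call is too close in 6; this pair is part of that count. For one more pair from the class, the difference at M06-2X/def2-TZVP serves as the estimate at ωB97M-V/def2-TZVP, to within 0.7 kcal/mol eight times out of ten; the lower member stays the lower in 142 of 148 pairs that can be ranked; for a single reaction energy the median shift is 1.7 kcal/mol, two times the difference's 0.4 kcal/mol or more; the counts compare one setting with the other and give no verdict on either level. For this pair the rule is off by 0.1 kcal/mol, a miss within the 0.7 kcal/mol that covers eight pairs in ten; and the phenoxy member keeps the lower reaction energy from M06-2X/def2-TZVP to ωB97M-V/def2-TZVP.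

How often such an estimate holds was counted on some computed cases of the class; for further cases it may hold less often.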